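`C[CH:2]=[N+:3]=[N-:7].COC[C:1]#[C:6]C`

Which bonds does this step make, which does it lose, and what stands at each reacting atom? A methyl group and one hydrogen sit on C2 of the diazo compound `C[CH:2]=[N+:3]=[N-:7]`; across the triple bond of the alkyne `COC[C:1]#[C:6]C`, a methyl group sits on C6 and a methoxymethyl group on C1. The product drawn from them is `COC[C:1]1=[C:6](C)[N:7]=[N:3][C@H:2]1C`. The step drawn here, read from left to right, is a 1,3-dipolar cycloaddition of a diazo compound to an alkyne.

On the left, C2, N3 and N7 form an unbranched chain, with a formal positive charge on N3 and a formal negative charge on N7. The oxygen of the alkyne joins a methyl group to the methylene carbon on C1. The product is a ring of five atoms, three carbons and two nitrogens, and it carries no formal charge. Two bonds are new on the product side: C2-C1 joins the carbon end of the diazo compound to one alkyne carbon, and N7-C6 joins the terminal nitrogen to the other. C2-N3 drops to a single bond. C1-C6, a triple bond on the left, stands as a double bond in the ring. No bonded pair of atoms is parted. C2 now holds its methyl group, its hydrogen, C1 and N3, and the drawing gives it one fixed configuration.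

Each reaction energy is taken between the separate, relaxed molecules of the two sides; electronic energies in the gas phase are used throughout; both levels are run on one set of geometries, from B3LYP-D3(BJ)/def2-SVP. The reaction energy of this step is -48.7 kcal/mol at B3LYP/def2-SVP, -56.8 kcal/mol at B3LYP-D3(BJ)/def2-SVP: the reaction energy shifts by -8.1 kcal/mol. Over 479 counted steps of this class, the shift has a median of -7.3 kcal/mol, eight of ten from -9.5 kcal/mol to -5.5 kcal/mol; this step is among those counted and lies inside that span. On a further step of the class, its reaction energy at B3LYP/def2-SVP less 7.3 kcal/mol stands for the one at B3LYP-D3(BJ)/def2-SVP, allowing 2.2 kcal/mol, that span's farthest reach from its median; such a margin covers the move from one level to the other and says nothing of the error left at the second. For this step the rule yields -48.7 kcal/mol less 7.3 kcal/mol, that is -56.0 kcal/mol, against -56.8 kcal/mol at B3LYP-D3(BJ)/def2-SVP, a gap of 0.8 kcal/mol, inside the margin.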